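Q: Which bonds change in this step, and what does the calculation say about its barrier?

A: The drawing already tells you which groups sit on the reacting atoms: `CC(=O)[N-:1]/[N+:5](C)=[N:8]/C1CC1.C[CH:4]=[CH2:9]>>CC(=O)[N:1]1[N:5](C)[N:8](C2CC2)[C@@H:4](C)[CH2:9]1`. The step drawn here, read from left to right, is a 1,3-dipolar cycloaddition of an azimine to an alkene. The azimine is a chain of three nitrogens. N1, at one end, carries an acetyl group and the formal negative charge. N5, in the middle, carries a methyl group and the formal positive charge; it is joined to N1 by a single bond and to N8 by a double bond. N8, at the other end, carries a cyclopropyl group. The alkene is propene: C4 bears a methyl group and one hydrogen, C9 is a methylene end with two hydrogens, and a double bond links them. Two bonds form: N8-C4 joins the cyclopropyl-bearing nitrogen to the methyl-bearing carbon, and N1-C9 joins the acetyl-bearing nitrogen to the methylene end. N8-N5 drops to a single bond, and C4-C9 drops to a single bond. The product is a five-membered ring of N1, N5, N8, C4 and C9 with neutral nitrogens, and C4 is a stereocentre.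

The barriers told here are electronic energies, all at B3LYP-D3(BJ)/def2-SVP; a solvent model enters by single points alone, on the geometries optimised in the gas phase; as its zero a barrier has the separated molecules. The barrier of this step is 7.5 kcal/mol in the gas phase, 11.0 kcal/mol in a conductor-like polarizable continuum model of acetonitrile, a shift of +3.5 kcal/mol with the change of medium. Taking the 203 counted steps of the class together, the shift of the barrier has +4.1 kcal/mol as its median and +1.7 kcal/mol to +6.3 kcal/mol as the span of eight in ten; this step, itself counted, lies within that span. For a further step that belongs to this class, the estimate of the barrier in the conductor-like model of acetonitrile is the value in the gas phase plus 4.1 kcal/mol; the margin on that is 2.4 kcal/mol (so far does the span reach from its median); what the margin covers is the shift's spread among the counted steps, not a model's error; at 2.4 kcal/mol the margin is over half of the median's 4.1 kcal/mol: the rule says which way the barrier shifts rather than how far. With this step's own numbers the rule reads 7.5 kcal/mol plus 4.1 kcal/mol, or 11.6 kcal/mol, while the conductor-like model of acetonitrile gives 11.0 kcal/mol, a distance of 0.6 kcal/mol, inside the margin; the barrier in the gas phase, left as it is, lies 3.5 kcal/mol from the value computed in the conductor-like model of acetonitrile. This step's gas-phase barrier is better taken from ωB97M-V/def2-TZVP, which on the same geometries gives 14.6 kcal/mol.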